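For the bonds that have to be made and broken, by their atom labels, start from the drawing: `CC(=O)O/[C:5](=[CH:7]\CCC[CH:2]=[CH2:9])[CH:6]=[CH2:8]>>CC(=O)O[C:5]1=[CH:6][CH2:8][CH2:9][C@H:2]2CCC[C@H:7]21`. The step drawn here, read from left to right, is an intramolecular Diels-Alder reaction. Two bonds have to be made, C7-C2 and C8-C9, and no bond breaks outright. The other four changes are changes of order: C7-C5 drops to a single bond, C6-C8 drops to a single bond, C2-C9 drops to a single bond, and C5-C6 rises to a double bond. The reactant is one open chain with no ring in it. Its diene runs C8, C6, C5, C7. C8 is a methylene end, C6 bears one hydrogen, C5 bears the acetate group through oxygen, and C7 bears one hydrogen and the chain. Three methylene groups link C7 to C2. C2 bears one hydrogen and is double-bonded to C9, a second methylene end. On the C7-C5 double bond as drawn, the chain to C2 stands on the same side as the acetate oxygen, across from C6. The two ends of the diene meet the two carbons of the alkene: C7 pairs with C2, the carbons linked by the chain, and C8 pairs with C9. The acetate group stays on C5, an inner carbon of the diene. The product has two new rings that share C7-C2: a six-membered ring of C5, C6, C8, C9, C2 and C7, and a five-membered ring through the three methylene groups. C5 bears the acetate group on the new C5-C6 double bond, and C2 and C7 each now bear one hydrogen at the ring fusion. Geometries from B3LYP-D3(BJ)/def2-SVP; on them electronic energies in the gas phase, barriers from the reactant at its lowest located minimum. From M06-2X/def2-TZVP to ωB97M-V/def2-TZVP this step's barrier goes from 27.7 kcal/mol to 28.1 kcal/mol: by +0.4 kcal/mol. Its class, 329 steps computed alike, has a median of +0.2 kcal/mol for that change, with eight of ten from -0.2 kcal/mol to +0.7 kcal/mol: this step lies inside that span. The class's median move, +0.2 kcal/mol, is small: what counts on a next step of this class computed alike is the allowance: the barrier at M06-2X/def2-TZVP with the median added came within 0.5 kcal/mol of the barrier at ωB97M-V/def2-TZVP in eight of ten or more of these steps. For this step too the sum came within the allowance: 27.9 kcal/mol, 0.2 kcal/mol from its barrier at ωB97M-V/def2-TZVP.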